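How high is the barrier when this substituted cyclobutene opens to a diene?

Let us begin with the drawing and read it slowly: `C1CCC([C@H:4]2[CH:9]=[CH:1][CH2:3]2)C1>>C1CCC(/[CH:4]=[CH:9]/[CH:1]=[CH2:3])C1`. On the left stands a cyclobutene, a four-membered carbon ring with one double bond, and a saturated five-membered ring is attached to it as a cyclopentyl group. That group sits on C4, which also bears one hydrogen and is the stereocentre of the reactant. C4 has two neighbours in the cyclobutene. On one side lies C9, a carbon of the double bond, and on the other lies C3, a methylene carbon. C9 is double-bonded to C1, and C1 is bonded to C3. The cyclopentyl group therefore stands next to both C9 and C3, and C9 and C1 each carry one hydrogen and no other group.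

Now look at the right side. It is an open chain: the cyclopentyl group, then C4, C9, C1 and C3, with C3 as a terminal methylene. C4 and C3 are no longer joined, so C4-C3 breaks. The chain has its double bonds in new places: C4-C9 rises to a double bond, and C1-C3 rises to a double bond. Between them, C9-C1 drops to a single bond. The product's C4-C9 double bond is drawn trans, with the cyclopentyl group at one end and the rest of the diene at the other. All four of these bond changes belong to the same step, which leads from one reactant to one product. Your question concerns the saddle point between these two structures.

No structure was relaxed in a solvent: each number there rests on single points at the gas-phase geometries and is set against the gas phase; energies are electronic, at B3LYP-D3(BJ)/def2-SVP, the barrier counted from the minimum at the reactant end of the path; 0.5 kcal/mol or less counts as about the same. In the calculation the step has a barrier of 33.3 kcal/mol in the gas phase. With the conductor-like model, acetonitrile lowers the barrier by 0.3 kcal/mol; toluene lowers it by 0.2 kcal/mol: both count as about the same as in the gas phase. With SMD, acetonitrile leaves the barrier unchanged to the tenth of a kcal/mol; toluene raises it by 0.3 kcal/mol: both count as about the same as in the gas phase. The conductor-like model and SMD lie within 0.5 kcal/mol of each other in the barrier, for each solvent. By charge is meant the IAO charge. The labelled atoms are C4, the carbon bearing the cyclopentyl group, C9 and C1, the two carbons of the drawn double bond, and C3, the methylene carbon; at them C4-C3 breaks, C4-C9 and C1-C3 rise to double bonds, and C9-C1 drops to a single bond. Signs aside, the labelled atoms bear about as much charge at the transition state as at the reactant end of the path. In every 100 steps computed alike whose labelled atoms bear about as much charge, signs aside, at the transition state, acetonitrile in the conductor-like model lowers the barrier in 51, raises it in 16 and leaves it about the same in 33: this step belongs to the 33 with about the same barrier; in SMD acetonitrile leaves this step's barrier about the same.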